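How high is the barrier when this acid adds to this carbodiimide, and which number should I quote?

Let us start with the groups in the drawing: `FC(F)(F)[N:8]=[C:2]=[N:3]C(F)(F)F.C[C:10](=[O:7])[OH:4]>>C[C:10]([O:7]/[C:2]([NH:8]C(F)(F)F)=[N:3]\C(F)(F)F)=[O:4]`. N8 and N3 each carry a trifluoromethyl group, and C2 stands between them, doubly bonded to both. In the acid, C10 bears a methyl group, the carbonyl oxygen O7 and the hydroxyl oxygen O4, and O4 holds H4. Two bonds form, N8-H4 and C2-O7, and one breaks, O4-H4.

As drawn, from left to right, this step is an addition of a carboxylic acid to a carbodiimide over a ring of six, giving the O-acylisourea.

Before any calculation, a forecaster looked at these structures. The forecaster reasoned that the two trifluoromethyl groups would make C2 more electrophilic and ease the attack by O7. The same groups should make N8 less basic, and that should give the proton transfer less help. The forecaster judged that forming the carbon-oxygen bond would be the harder part, so the activation of C2 should outweigh the weaker base.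

For the energy of the whole step, the forecaster reasoned that a carbon-nitrogen pi bond and an oxygen-hydrogen bond would be traded for a carbon-oxygen bond and a nitrogen-hydrogen bond. It expected this trade to release energy, with conjugation gained in the product. The trifluoromethyl group on N8 should weaken the donor character of that nitrogen, and that should reduce the gain.

Now for the calculation. The level is ωB97M-V/def2-TZVP//B3LYP-D3(BJ)/def2-SVP in the gas phase and the energies are given in electronic energy, unless something else is named; a barrier is counted from the separated molecules.

The saddle point has a 5.1 kcal/mol barrier in electronic energy above the separated molecules at ωB97M-V/def2-TZVP//B3LYP-D3(BJ)/def2-SVP in the gas phase. The blind forecast of 19.0 kcal/mol for the barrier in electronic energy above the separated molecules at ωB97M-V/def2-TZVP//B3LYP-D3(BJ)/def2-SVP in the gas phase lies 13.9 kcal/mol over the calculated value.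

Every barrier that comes next belongs to that same saddle point, and only the kind of energy differs. Next comes a 5.4 kcal/mol barrier in electronic energy with zero-point energy above the separated molecules at ωB97M-V/def2-TZVP//B3LYP-D3(BJ)/def2-SVP in the gas phase.

The enthalpy of activation is the enthalpy of the saddle point minus that of the reactants, which means electronic energy plus zero-point energy plus the thermal heat terms. For enthalpy, the calculation has a 4.9 kcal/mol barrier in enthalpy above the separated molecules at ωB97M-V/def2-TZVP//B3LYP-D3(BJ)/def2-SVP in the gas phase.

The harmonic treatment of free energy yields a 17.8 kcal/mol barrier in free energy (harmonic, 1 atm) above the separated molecules at ωB97M-V/def2-TZVP//B3LYP-D3(BJ)/def2-SVP in the gas phase. Treating the low modes after Grimme yields an 18.5 kcal/mol barrier in free energy (low modes after Grimme, 1 atm) above the separated molecules at ωB97M-V/def2-TZVP//B3LYP-D3(BJ)/def2-SVP in the gas phase. With the other standard state, the two treatments give a 15.9 kcal/mol barrier in free energy (harmonic, 1 M) above the separated molecules at ωB97M-V/def2-TZVP//B3LYP-D3(BJ)/def2-SVP in the gas phase and a 16.6 kcal/mol barrier in free energy (low modes after Grimme, 1 M) above the separated molecules at ωB97M-V/def2-TZVP//B3LYP-D3(BJ)/def2-SVP in the gas phase.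

Finally, we reach the product. The path closes with a -15.5 kcal/mol reaction energy in electronic energy between the minima at the two ends of the path at ωB97M-V/def2-TZVP//B3LYP-D3(BJ)/def2-SVP in the gas phase. The geometry level has a -14.6 kcal/mol reaction energy in electronic energy between the minima at the two ends of the path at B3LYP-D3(BJ)/def2-SVP in the gas phase. The separate molecules show a -22.2 kcal/mol reaction energy in electronic energy between the separate, relaxed molecules of the two sides at ωB97M-V/def2-TZVP//B3LYP-D3(BJ)/def2-SVP in the gas phase. The blind forecast of -14.0 kcal/mol for the reaction energy in electronic energy between the separate, relaxed molecules of the two sides at ωB97M-V/def2-TZVP//B3LYP-D3(BJ)/def2-SVP in the gas phase lies 8.2 kcal/mol over the calculated value.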